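`C/[N:3]=[CH:8]/[O:9][CH:5]=O`

We change one thing on the board: the group on C5, hydrogen in one member and pentafluorophenyl in the other. Let us write both reactions out. The hydrogen member is `C/[N:3]=[CH:8]/[O:9][CH:5]=O>>C[N:3]([CH:8]=[O:9])[CH:5]=O`, and the pentafluorophenyl member is `C/[N:3]=[CH:8]/[O:9][C:5](=O)c1c(F)c(F)c(F)c(F)c1F>>C[N:3]([CH:8]=[O:9])[C:5](=O)c1c(F)c(F)c(F)c(F)c1F`. Reading across either arrow, N3 carries its methyl group throughout, N3-C5 forms and O9-C5 breaks. C5 moves from oxygen to nitrogen with its own carbon-oxygen double bond and its substituent in tow. Around C8, the drawing shows C8-O9 rising to a double bond and C8-N3 dropping to a single bond.

Where does the change sit relative to all this? The new group stands directly on C5, and C5 is the atom at which one bond forms and another breaks. That placing opens several questions. What does the group do to the barrier? What does it do to the transition state? What does it do to the energy of the whole step?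

We need an energy now, and with it our convention: the level is ωB97M-V/def2-TZVP//B3LYP-D3(BJ)/def2-SVP in the gas phase and the energies are given in electronic energy, unless something else is named; a barrier is counted from the reactant at its lowest located minimum. Now the comparison between the two members: going from the hydrogen member to the pentafluorophenyl member lowers the barrier in electronic energy above the reactant at its lowest located minimum at ωB97M-V/def2-TZVP//B3LYP-D3(BJ)/def2-SVP in the gas phase by 1.6 kcal/mol, from 23.8 kcal/mol to 22.2 kcal/mol.

Next we go to the saddle points, and we need one more convention for that: the bond orders are of Wiberg's kind, in the IAO basis, at B3LYP-D3(BJ)/def2-SVP. The group is on C5, so we take the bonds at C5 one at a time. We begin with N3-C5, the bond that forms. Then comes O9-C5, the bond that breaks. For each one we ask how long it is and how much of its change in bond order it has made. The two members are about the same in the N3-C5 distance, the O9-C5 distance, the share of its change in bond order that N3-C5 has made and the share of its change in bond order that O9-C5 has made, all at the transition state.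

Where does each saddle point stand on the path from reactant to product? The transition state is central in both members.

Now the far end of the step. The products are `C[N:3]([CH:8]=[O:9])[CH:5]=O` and `C[N:3]([CH:8]=[O:9])[C:5](=O)c1c(F)c(F)c(F)c(F)c1F`, each with C5 and C8 both bonded to N3. The reaction energy in electronic energy between the separate, relaxed molecules of the two sides at ωB97M-V/def2-TZVP//B3LYP-D3(BJ)/def2-SVP in the gas phase for the hydrogen member, -20.7 kcal/mol, and that for the pentafluorophenyl member, -20.5 kcal/mol, are about the same.

Our final line on the board is the pair of barriers from the method that produced the geometries, for us to set beside the pair we began with: the barrier in electronic energy above the reactant at its lowest located minimum at B3LYP-D3(BJ)/def2-SVP in the gas phase for the pentafluorophenyl member, 21.0 kcal/mol, is lower than that for the hydrogen member, 22.8 kcal/mol.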